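`C[Si](C)(C)[C:9]1=[CH:8][CH:3]=[CH:7][C:1](C)(C)[S:5]1`

How does this silylated sulfur ring open, and how high is the climb?

Let us start with what the drawing shows. The ring as drawn has six atoms. C9 carries a trimethylsilyl group and is bonded to S5 and to C8. C1 carries two methyl groups and is bonded to S5 and to C7. In the ring, C9 is double-bonded to C8 and C3 is double-bonded to C7. Here is the reaction with its labels: `C[Si](C)(C)[C:9]1=[CH:8][CH:3]=[CH:7][C:1](C)(C)[S:5]1>>C[Si](C)(C)[C:9](/[CH:8]=[CH:3]\[CH:7]=[C:1](C)C)=[S:5]`. As drawn, from left to right, this step is a six-electron ring opening of a 2H-thiopyran, in which the bond from sulfur to the saturated ring carbon breaks, to an open-chain thiocarbonyl compound with a cis middle double bond.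

Now read the two sides against each other. S5-C1 breaks. S5-C9 rises to a double bond, C1-C7 rises to a double bond and C3-C8 rises to a double bond. C7-C3 drops to a single bond and C8-C9 drops to a single bond.

What would one expect from these structures alone? The forecaster reasoned that the shift of the double bonds would run in concert with the break of S5-C1. It reasoned that a single transition state would carry the whole change. The forecaster expected the open thiocarbonyl compound to lie above the ring. It reasoned that the transition state should therefore look like the open chain, which would make it late. The forecaster thought that the weak S5-C1 bond and the two methyl groups would ease the opening.

Now we turn to the calculation. Barriers are counted from the minimum at the reactant end of the path; unless something else is named they are given in electronic energy, in the gas phase, at B3LYP-D3(BJ)/def2-SVP. Throughout, bond orders are Wiberg bond orders in the IAO basis.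

Keep your eye on S5-C1, the bond that breaks. 74% into the stretch of the path in which the bonds change, the electronic energy at B3LYP-D3(BJ)/def2-SVP in the gas phase stands at 23.9 kcal/mol above the minimum at the reactant end of the path; S5-C1 is 2.70 Å long (bond order 0.24).

Where does the transition state lie? The transition state lies at 74% of the stretch of the path in which the bonds change. The blind forecast that the transition state would be late holds: judged by how far the bond change has come at the transition state, 79% (under 40% early, over 60% late), the transition state is late; the per cent of the stretch says where it lies on the way, which is another measure.

How high is that climb? The calculation gives a barrier in electronic energy above the minimum at the reactant end of the path at ωB97M-V/def2-TZVP//B3LYP-D3(BJ)/def2-SVP in the gas phase that comes to 32.2 kcal/mol. Beside it stands a barrier in electronic energy above the minimum at the reactant end of the path at B3LYP-D3(BJ)/def2-SVP in the gas phase that comes to 23.9 kcal/mol. The blind forecast of 28.0 kcal/mol for the barrier in electronic energy above the minimum at the reactant end of the path at B3LYP-D3(BJ)/def2-SVP in the gas phase came out 4.1 kcal/mol too high.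

And what shape does the path have? The blind forecast that the path would run in one stage holds: the path runs in one stage.

Look once more at S5-C1. 97% into the stretch of the path in which the bonds change, the electronic energy at B3LYP-D3(BJ)/def2-SVP in the gas phase stands at 23.2 kcal/mol above the minimum at the reactant end of the path; S5-C1 is 2.91 Å long (bond order 0.10). At 97% of that stretch the path is not yet at its end: the energy there lies 2.7 kcal/mol above the minimum at the product end of the path. The step has a reaction energy in electronic energy between the minima at the two ends of the path at B3LYP-D3(BJ)/def2-SVP in the gas phase that comes to 20.5 kcal/mol.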